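The ring in which the bonds change has six atoms, and it can be read from the reaction as drawn: `c1ccc(-[c:9]2o[cH:1][cH:6][cH:7]2)cc1.FC(F)C[CH:4]=[O:8]>>FC(F)C[C@H:4]1[C@H:1]2O[C@:9](c3ccccc3)([CH:7]=[CH:6]2)[O:8]1`. Going round it, the atoms are C1, C6, C7, C9, O8 and C4. Four of them belong to the furan `c1ccc(-[c:9]2[cH:7][cH:6][cH:1]o2)cc1`, where C1 and C9 are the two carbons joined to the ring oxygen and C9 bears the phenyl group. The other two are the carbonyl carbon and oxygen of the aldehyde `[O:8]=[CH:4]CC(F)F`, and C4 carries the difluoroethyl group. Two bonds form: C1-C4 closes at one end of the ring, and C9-O8 closes at the other. The carbonyl bond C4-O8 drops to a single bond. Inside the furan, C1-C6 and C7-C9 drop to single bonds, and C6-C7 rises to a double bond. The furan oxygen stays in place and ends as a bridge between C1 and C9 in the product. The transition state of this step is exo. The step drawn here, read from left to right, is a hetero-Diels-Alder reaction of a diene with a heterodienophile.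

How high is the barrier of this step? From what starting point is it counted, and what happens to the number at other levels on the same structures? Throughout, energies are given in electronic energy at ωB97M-V/def2-TZVP//B3LYP-D3(BJ)/def2-SVP in the gas phase and a barrier is counted from the separated molecules, unless something else is named. For this step the calculation finds a barrier of 21.6 kcal/mol above the separated molecules, in electronic energy at ωB97M-V/def2-TZVP//B3LYP-D3(BJ)/def2-SVP in the gas phase.

The two molecules also meet in a complex, the minimum at the reactant end of the path, and that minimum offers a second zero. The same saddle point then carries a barrier of 25.5 kcal/mol above the complex of the two partners, in electronic energy at ωB97M-V/def2-TZVP//B3LYP-D3(BJ)/def2-SVP in the gas phase. How far apart do the two zeros lie for the level of the geometries? Counted from the complex of the two partners the barrier in electronic energy at B3LYP-D3(BJ)/def2-SVP in the gas phase is 6.4 kcal/mol higher than counted from the separated molecules. One caution: in a basis of this size each partner borrows the other's basis functions once the two are close, which lowers the complex and the transition state by a few kcal/mol against the separated molecules (basis-set superposition).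

The next question concerns the level of theory. Four levels can be read on one set of structures. In the calculation, keeping the structures of the saddle point and of the minima on both sides as B3LYP-D3(BJ)/def2-SVP gave them, the barrier in electronic energy above the separated molecules in the gas phase is 20.0 kcal/mol at B3LYP-D3(BJ)/def2-SVP, 22.0 kcal/mol at M06-2X/6-311+G(d,p), 22.4 kcal/mol at ωB97X-D/6-311+G(d,p) and 21.6 kcal/mol at ωB97M-V/def2-TZVP. Two of these barriers can also be read as shifts. Set against B3LYP-D3(BJ)/def2-SVP, M06-2X/6-311+G(d,p)//B3LYP-D3(BJ)/def2-SVP raises the barrier, counted from the separated molecules, by 2.0 kcal/mol; both barriers are in electronic energy in the gas phase. In the same way, set against B3LYP-D3(BJ)/def2-SVP, ωB97X-D/6-311+G(d,p)//B3LYP-D3(BJ)/def2-SVP raises the barrier, counted from the separated molecules, by 2.4 kcal/mol; both barriers are in electronic energy in the gas phase.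

What remains is where the step leads. The step has a reaction energy that comes to 12.2 kcal/mol between the minima at the two ends of the path, in electronic energy at B3LYP-D3(BJ)/def2-SVP in the gas phase. The same path has a reaction energy that comes to 4.2 kcal/mol between the minima at the two ends of the path, in electronic energy at ωB97M-V/def2-TZVP//B3LYP-D3(BJ)/def2-SVP in the gas phase.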